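The step is drawn as `N[c:4]1o[n:8][cH:1][cH:3]1>>N[C:4]12O[N:8]1[CH:1]=[CH:3]2`. Sorted by what happens to the bonds, this step stands with steps that start from one molecule, from two public data sets, recomputed at one level, in which likewise a carbon-nitrogen bond forms, an aromatic carbon-carbon bond becomes a double bond, an aromatic carbon-carbon bond becomes a single bond, an aromatic carbon-nitrogen bond becomes a single bond, an aromatic carbon-oxygen bond becomes a single bond and an aromatic nitrogen-oxygen bond becomes a single bond. In the steps of one class the same bonds change and the same ones share an atom; the members have at most 10 non-hydrogen atoms. An amino group sits on C4 of the reactant, an isoxazole: one five-membered aromatic ring made up of C4, the ring oxygen, N8, C1 and C3. Besides the amino group, C4 is bonded to the ring oxygen and to C3. N8 carries no substituent and no hydrogen, while C1 and C3 each bear one hydrogen. The ring oxygen stands between C4 and N8. Both drawn structures are neutral and have the same atoms, so the step is a rearrangement within one molecule. In this step, C4-N8 forms. C4-C3 drops to a single bond, C1-N8 drops to a single bond, and C1-C3 rises to a double bond. The product is a bicycle of two rings that share the new C4-N8 bond: a three-membered ring of C4, the oxygen and N8, and a four-membered ring of C4, N8, C1 and C3 that holds the C1-C3 double bond. C4 now bears four single bonds, to the amino nitrogen, the oxygen, N8 and C3, and N8 bears three, to C4, the oxygen and C1. In this class one molecule passes through the saddle point; level, geometries and harmonic frequencies: B3LYP-D3(BJ)/def2-SVP, gas phase; both barriers count from the minimum at the reactant end of the path. No vibration is ever at rest; what all of them keep at absolute zero is the zero-point energy, and its change enters the barrier. -2.6 kcal/mol: that is the correction of this step, whose barrier is 82.6 kcal/mol in electronic energy and 80.0 kcal/mol with zero-point energy. Among 32 steps of this class the correction runs from -3.6 kcal/mol to -2.5 kcal/mol in four cases of five, with -3.2 kcal/mol as its median; the step told here lies inside that range. With only the electronic barrier of a further step in hand: take off 3.2 kcal/mol, keep 0.7 kcal/mol as margin; at least four of five counted steps lay inside. Here: 82.6 kcal/mol less 3.2 kcal/mol leaves 79.4 kcal/mol, against 80.0 kcal/mol computed: 0.6 kcal/mol apart, inside the margin.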